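`C[N+:4]([B-:5](F)(F)[CH2:7][C:8](c1cc(F)cc(F)c1)=[CH2:3])=[CH2:1]`

Two bonds are my business in this step: C3-C1 has to form and C7-B5 has to break, in `C[N+:4]([B-:5](F)(F)[CH2:7][C:8](c1cc(F)cc(F)c1)=[CH2:3])=[CH2:1]>>C[N:4]([B:5](F)F)[CH2:1][CH2:3][C:8](c1cc(F)cc(F)c1)=[CH2:7]`. As drawn, from left to right, this step is a transfer of the allyl group from boron to the imine carbon within the adduct of an allylborane with an imine, over a ring of six, giving an aminoborane.

I read the atoms off the drawing. C1 is the methylene end of the double bond to N4. N4 carries the plus charge and a methyl group. B5 carries the minus charge and two fluorines, and it is bonded to N4 and C7. C7 is bonded to C8. C8 carries a phenyl ring with two fluorines, and C3 is the methylene end of the double bond at C8. I walk C1, N4, B5, C7, C8, C3 and count six atoms, so a ring closes through C3-C1.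

Other bonds have to shift as well. C8-C7 rises to a double bond. C3-C8 drops to a single bond. N4-C1 drops to a single bond. B5-N4 is drawn single on both sides.

Now my questions. What shape does the ring take at the saddle point? How long are the two reacting bonds there? Which of them has come further? What do the charges on C3 and C1 do on the way? How high is the barrier, and where does the step end?

I go to the saddle point. The reacting atoms form a ring of six there, in a chair. The optimised structure has 2.13 Å for C3-C1 and 1.77 Å for C7-B5 at the transition state. The path opens with C7-B5 measuring 1.64 Å at the reactant end of the path and ends with C3-C1 measuring 1.54 Å at the product end of the path.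

How far has each bond come? I note that the charges are IAO charges and the bond orders are of Wiberg's kind, in the IAO basis, at B3LYP-D3(BJ)/def2-SVP. The saddle point has a C3-C1 bond order of 0.41 at the transition state and a C7-B5 bond order of 0.64. C3-C1 has made 40% of its change in bond order. C7-B5 has made 24% of its change in bond order. At the transition state, C7-B5 is less advanced than C3-C1. For the bond drawn alike on both sides, I read a B5-N4 bond order of 0.83 at the transition state.

Next, the charges. For C3 I read -0.33 e on C3 at the reactant end of the path, then -0.31 e on C3 at the transition state. For C1 I read -0.05 e on C1 at the reactant end of the path, then -0.09 e on C1 at the transition state.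

Where does the saddle point lie between reactant and product? On average the two forming and breaking bonds stand at 32% of their change in bond order. The transition state is early. The path runs in one stage.

Only now the energy. I fix the convention: unless something else is named, an energy here is an electronic energy at ωB97M-V/def2-TZVP on geometries from B3LYP-D3(BJ)/def2-SVP in the gas phase and a barrier is counted from the minimum at the reactant end of the path. The climb comes out as an 8.4 kcal/mol barrier at ωB97M-V/def2-TZVP//B3LYP-D3(BJ)/def2-SVP in the gas phase, in electronic energy, above the minimum at the reactant end of the path. The step ends with a -24.7 kcal/mol reaction energy at ωB97M-V/def2-TZVP//B3LYP-D3(BJ)/def2-SVP in the gas phase, in electronic energy, between the minima at the two ends of the path.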